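`N[O:5][CH:3](N)[CH2:6][OH:2]`

An amino group and the oxygen O5 sit on C3, and the hydroxyl oxygen O2 sits on the neighbouring carbon C6, in the step `N[O:5][CH:3](N)[CH2:6][OH:2]>>N[O:5][CH2:6][CH:3](N)[OH:2]`. Two carbon-oxygen bonds form and two carbon-oxygen bonds break: this step and the other members of its class, steps that start from one molecule, taken from two public data sets and computed anew, share this pattern of bonds. The sorting looks at the changing bonds and at which of them share an atom, at nothing beyond in the molecule; the members hold up to 9 non-hydrogen atoms. The reactant is an open chain of two carbons with no ring as drawn. C3 bears one hydrogen as well, and it is the one carbon that holds a nitrogen. O5 bears a second amino group. C6 is a methylene carbon, and O2 carries the hydroxyl hydrogen. Each oxygen lies two bonds from the carbon it ends up on: O5 from C6 by way of C3, O2 from C3 by way of C6. The step exchanges these two oxygens between the carbons. At C3, the C3-O5 bond breaks and the C3-O2 bond forms; at C6, the C6-O2 bond breaks and the C6-O5 bond forms. At the saddle point the reacting atoms C3, O2, C6 and O5 form a ring of four atoms. The product is an isomer of the reactant in which C3 bears the hydroxyl group beside its amino group, and C6 bears O5 with the amino group on that oxygen. On geometries from B3LYP-D3(BJ)/def2-SVP throughout: electronic energies in the gas phase, with barriers from the minimum at the reactant end of the path. This step's barrier is 72.1 kcal/mol at B3LYP/def2-SVP and 71.7 kcal/mol at B3LYP-D3(BJ)/def2-SVP: it moves by -0.4 kcal/mol. The 127 steps of its class computed alike show -0.3 kcal/mol in the median for that change, eight of ten between -0.6 kcal/mol and 0.0 kcal/mol: this step lies inside that span. The class's median move is small, -0.3 kcal/mol, so it is the allowance that counts; take the barrier at B3LYP/def2-SVP of a next step computed alike and add the median of its class; the barrier at B3LYP-D3(BJ)/def2-SVP should lie within 0.3 kcal/mol of that: the sum lay that near in eight of ten or more of the steps counted. If nothing is added, this step's barrier at B3LYP/def2-SVP is 0.4 kcal/mol off the one at B3LYP-D3(BJ)/def2-SVP; with the median added the sum reads 71.8 kcal/mol and misses by 0.1 kcal/mol: within the allowance. The 127 steps counted include this step.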